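`O=[C:8]=[C:6](F)F.C[C:7]#[C:9]C(F)F`

C6-C7 and C8-C9 are the two bonds that have to be made in `O=[C:8]=[C:6](F)F.C[C:7]#[C:9]C(F)F>>C[C:7]1=[C:9](C(F)F)[C:8](=O)[C:6]1(F)F`. Neither exists on the left, and both exist on the right; nobody needs a computer to see that. No bond is drawn as broken outright. C6-C8 drops to a single bond, and C9-C7, drawn triple on the left, stands double on the right. Check the atoms one at a time. C6 carries two fluorine atoms and is doubly bonded to C8, and C8 is doubly bonded to the oxygen. C7 carries a methyl group, C9 a difluoromethyl group. On the right, C8 keeps its oxygen and stands between C6 and C9, and C6 keeps both fluorine atoms. The product holds a four-membered ring. The step drawn here, read from left to right, is a [2+2] cycloaddition of a ketene with an alkyne to a cyclobutenone.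

That much the drawing gives. It leaves questions open, and each one gets checked against the calculation. Terms come before any number. Energies are given in electronic energy at B3LYP-D3(BJ)/def2-SVP in the gas phase and a barrier is counted from the complex of the two partners, unless something else is named. Bond orders are Wiberg bond orders in the IAO basis.

Where does the transition state lie? The transition state comes at 15% of the stretch of the path in which the bonds change. What stands at that point between C8 and C9, and between C6 and C7? At 15% of the stretch of the path in which the bonds change, the electronic energy at B3LYP-D3(BJ)/def2-SVP in the gas phase is 8.0 kcal/mol above the complex of the two partners, with C6-C7 at 2.83 Å (bond order 0.07), C8-C9 at 1.98 Å (0.33). Which of these two bonds has come further? C8-C9 is further along than C6-C7 at the transition state. How should this transition state be classed? Judged by how far the bond changes have come at the transition state, 20% on average (under 40% early, over 60% late), the transition state is early; the per cent of the stretch says where it lies on the way, which is another measure. How high is the climb to it? The calculation finds a barrier that comes to 8.0 kcal/mol in electronic energy above the complex of the two partners at B3LYP-D3(BJ)/def2-SVP in the gas phase, and beside it stands a barrier that comes to 10.8 kcal/mol in electronic energy above the complex of the two partners at ωB97M-V/def2-TZVP//B3LYP-D3(BJ)/def2-SVP in the gas phase.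

Does one bond change ahead of the other, or do C6-C7 and C8-C9 change together? Along the path C8-C9 changes before C6-C7. At which points on the stretch does each reach its midway mark? C8-C9 is half changed at 20% of the stretch of the path in which the bonds change, and C6-C7 is half changed at 64% of that stretch. The path runs in two stages through a single transition state, with no minimum between them.

And what do C6-C7 and C8-C9 look like at the close of the stretch? At 99% of the stretch of the path in which the bonds change, the electronic energy at B3LYP-D3(BJ)/def2-SVP in the gas phase is 37.8 kcal/mol below the complex of the two partners, with C6-C7 at 1.65 Å (bond order 0.88), C8-C9 at 1.48 Å (0.98). Careful here: the point at 99% of that stretch is not the path's end: its energy stands 30.8 kcal/mol above the minimum at the product end of the path. The whole step comes out at a reaction energy of -68.6 kcal/mol in electronic energy between the minima at the two ends of the path at B3LYP-D3(BJ)/def2-SVP in the gas phase.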